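How high is the barrier of this step, when one saddle point can be quoted as several numbers?

Let us start with the drawing, and take the step as written: `C[N:7]([CH2:6][CH:2]=[CH2:9])[C:4](c1cccc(Cl)c1)=[CH2:3]>>C/[N:7]=[C:4](/c1cccc(Cl)c1)[CH2:3][CH2:9][CH:2]=[CH2:6]`. N7 carries a methyl group and two carbon arms. One arm is C6, a methylene joined to C2, which is double-bonded to the terminal C9. The other arm is C4, which bears a chlorophenyl ring with its chlorine in the meta position and is double-bonded to the methylene end C3. So C3 and C9 are the two open ends of a chain of six atoms. The step drawn here, read from left to right, is a Claisen-type [3,3]-sigmatropic rearrangement of an allyl vinyl or allyl aryl ether, sulfide or amine. The C3-C9 bond forms and N7-C6 breaks. C4-N7 rises to a double bond, and so does C6-C2. C3-C4 drops to a single bond, and so does C2-C9. At the transition state the reacting atoms form a ring of six atoms, in the chair form.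

What should such a step cost? The forecaster pictured one concerted shift with no charge and no catalyst. It reasoned that the nitrogen lone pair would lose part of its conjugation at the transition state. The forecaster expected that loss to cost energy, and it expected a barrier somewhat above that of an ordinary all-carbon shift. The forecaster judged that the step would trade a carbon-nitrogen single bond and a carbon-carbon double bond for a carbon-carbon single bond and a carbon-nitrogen double bond. It reasoned that the new double bond would be conjugated with the aryl ring, and it expected the step to run downhill.

Now to the calculation. For what follows, energies are given in electronic energy at ωB97M-V/def2-TZVP//B3LYP-D3(BJ)/def2-SVP in the gas phase and a barrier is counted from the reactant at its lowest located minimum, unless something else is named. For the chair transition state, the calculation gives a barrier of 37.3 kcal/mol at ωB97M-V/def2-TZVP//B3LYP-D3(BJ)/def2-SVP in the gas phase, in electronic energy, above the reactant at its lowest located minimum. The blind forecast of 31.0 kcal/mol for the barrier in electronic energy above the reactant at its lowest located minimum at ωB97M-V/def2-TZVP//B3LYP-D3(BJ)/def2-SVP in the gas phase proved 6.3 kcal/mol too low.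

Each number from here on belongs to this one saddle point, and only the way of counting changes. The first correction brings a barrier of 36.4 kcal/mol at ωB97M-V/def2-TZVP//B3LYP-D3(BJ)/def2-SVP in the gas phase, in electronic energy with zero-point energy, above the reactant at its lowest located minimum. Enthalpy comes next, with a barrier of 35.8 kcal/mol at ωB97M-V/def2-TZVP//B3LYP-D3(BJ)/def2-SVP in the gas phase, in enthalpy, above the reactant at its lowest located minimum. The free energy stands at a barrier of 37.8 kcal/mol at ωB97M-V/def2-TZVP//B3LYP-D3(BJ)/def2-SVP in the gas phase, in free energy (harmonic, 1 atm), above the reactant at its lowest located minimum. Treating the low modes after Grimme yields a barrier of 37.2 kcal/mol at ωB97M-V/def2-TZVP//B3LYP-D3(BJ)/def2-SVP in the gas phase, in free energy (low modes after Grimme, 1 atm), above the reactant at its lowest located minimum. The standard state of a free energy says at which pressure or concentration each species is counted: a gas at a fixed pressure, a dissolved species at a fixed concentration. The final change of standard state leaves us with a barrier of 37.2 kcal/mol at ωB97M-V/def2-TZVP//B3LYP-D3(BJ)/def2-SVP in the gas phase, in free energy (low modes after Grimme, 1 M), above the reactant at its lowest located minimum.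

That leaves the place where the step leads. The path ends with a reaction energy of -6.7 kcal/mol at ωB97M-V/def2-TZVP//B3LYP-D3(BJ)/def2-SVP in the gas phase, in electronic energy, between the minima at the two ends of the path. A second count gives a reaction energy of -6.5 kcal/mol at B3LYP-D3(BJ)/def2-SVP in the gas phase, in electronic energy, between the minima at the two ends of the path. A third count gives a reaction energy of -6.3 kcal/mol at ωB97M-V/def2-TZVP//B3LYP-D3(BJ)/def2-SVP in the gas phase, in electronic energy, between the reactant and the product, each at its lowest located minimum. The blind forecast of -17.0 kcal/mol for the reaction energy in electronic energy between the reactant and the product, each at its lowest located minimum at ωB97M-V/def2-TZVP//B3LYP-D3(BJ)/def2-SVP in the gas phase proved 10.7 kcal/mol too low.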